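The question is which bonds change in the step `C=C[C:6]#[N+:9][O-:8].N#CC[N:7]=[CH2:5]>>C=C[C:6]1=[N:9][O:8][CH2:5][N:7]1CC#N`, and what barrier the calculation gives for it. As drawn, from left to right, this step is a 1,3-dipolar cycloaddition of a nitrile oxide to an imine. A vinyl group sits on C6 of `C=C[C:6]#[N+:9][O-:8]`, and C6 is triply bonded to N9, which carries the formal positive charge. N9 is also bonded to O8, which carries the formal negative charge. In `N#CC[N:7]=[CH2:5]`, C5 is a methylene end doubly bonded to N7, and N7 bears a cyanomethyl group, so a cyano group stands one carbon away from the reacting nitrogen. Two bonds form: C6-N7 joins the carbon bearing the vinyl group to the imine nitrogen, and O8-C5 joins the oxygen to the methylene carbon. C6-N9 drops to a double bond, and N7-C5 drops to a single bond. N9 and O8 are neutral as drawn in `C=C[C:6]1=[N:9][O:8][CH2:5][N:7]1CC#N`, whose ring runs from C6 through N9, O8 and C5 to N7. All barriers rest on electronic energies from B3LYP-D3(BJ)/def2-SVP; the structures are the gas-phase ones throughout, and a solvent model is laid on them in single-point calculations; barriers are heights above the separated molecules. For this step a barrier of 6.7 kcal/mol in the gas phase stands beside one of 7.9 kcal/mol in a conductor-like polarizable continuum model of acetonitrile; the shift with the change of medium is +1.2 kcal/mol. With 73 steps of this class counted, the median shift of the barrier is +2.2 kcal/mol; eight of ten lie between +0.6 kcal/mol and +3.2 kcal/mol; this step, itself counted, lies within that span. When a further step of the class is taken up, the barrier in the gas phase plus 2.2 kcal/mol serves as the estimate of the one in the conductor-like model of acetonitrile, the margin being 1.6 kcal/mol, the span's greatest distance from the median; the margin speaks of the shift alone and leaves open whether the continuum model is right; more than half of the median shift is margin here (1.6 kcal/mol of 2.2 kcal/mol): the direction carries to a further step, the size much less so. On the present step 6.7 kcal/mol plus 2.2 kcal/mol comes out at 8.9 kcal/mol; the calculation in the conductor-like model of acetonitrile gives 7.9 kcal/mol, and that leaves 1.0 kcal/mol, inside the margin; with nothing added the gap would be 1.2 kcal/mol.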